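Before I trust any number on a cycloaddition like this one, I look at what hangs on each end of the two partners. The diene `CS(=O)(=O)/[CH:2]=[CH:3]/[CH:6]=[CH2:9]` carries a methylsulfonyl group on C2, which is one end of its chain of four carbons. C3 and C6 in the middle carry only hydrogen, and C9 at the other end is a bare methylene end. The alkene `N#C[C:1](C#N)=[CH2:4]` is built the same lopsided way: C1 carries two cyano groups, and C4 is a methylene end with nothing on it. So each partner has one substituted end and one bare end, and there are two ways to pair them.

On the ortho path, C9-C4 and C2-C1 form: `CS(=O)(=O)/[CH:2]=[CH:3]/[CH:6]=[CH2:9].N#C[C:1](C#N)=[CH2:4]>>CS(=O)(=O)[C@H:2]1[CH:3]=[CH:6][CH2:9][CH2:4][C:1]1(C#N)C#N`. In that ring the carbon with the sulfonyl group sits directly beside the carbon with the two cyano groups. On the meta path, C9-C1 and C2-C4 form: `CS(=O)(=O)/[CH:2]=[CH:3]/[CH:6]=[CH2:9].N#C[C:1](C#N)=[CH2:4]>>CS(=O)(=O)[C@@H:2]1[CH:3]=[CH:6][CH2:9][C:1](C#N)(C#N)[CH2:4]1`. Here C4 stands between those two substituted carbons. The ring closed in each product has six atoms. Both paths share the rest of the bookkeeping: C6-C3 rises to a double bond, C9-C6 and C3-C2 each drop to a single bond, and so does C4-C1. The starting molecules are identical, and the two paths go by their names alone, ortho and meta.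

From these structures the forecaster reasoned that the decisive bond would be the one to C4. It reasoned that the sulfonyl group would pull electron density away from C2, and it thought that C9 would be the better end to reach C4. The meta path would need C2 to attack C4, and the forecaster judged that to be the worse electronic match. The meta ring should gain some relief from keeping the two substituted carbons apart, but the forecaster judged that this would count for less. The forecaster thought that C2-C1 would stay weakly formed at the ortho transition state. The forecaster expected that the ortho path would have the lower barrier.

The setting, unless another is named: electronic energy, ωB97M-V/def2-TZVP//B3LYP-D3(BJ)/def2-SVP, the gas phase, with a barrier measured from the separated molecules. On the two barriers, the blind forecast that the ortho path would have the lower barrier does not hold: the barrier in electronic energy above the separated molecules at ωB97M-V/def2-TZVP//B3LYP-D3(BJ)/def2-SVP in the gas phase on the ortho path, 16.0 kcal/mol, and that on the meta path, 15.0 kcal/mol, are about the same.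

Side by side, the barrier in electronic energy above the separated molecules at ωB97M-V/def2-TZVP//B3LYP-D3(BJ)/def2-SVP in the gas phase of the meta path and that of the ortho path lie 0.9 kcal/mol apart, which counts as about the same. The meta path and the ortho path lie too close to name a winner.

So the energies leave me with the shape of the two transition states to look at. In each, the reacting atoms form a ring of six atoms. How far along is each new bond at that point? Bond orders are Wiberg bond orders in the IAO basis, at B3LYP-D3(BJ)/def2-SVP.

Start with the ortho path. There, C9-C4 has made 51% of its change in bond order at the ortho transition state, and C2-C1 has made 16% of its change in bond order. Put in one line, C9-C4 is further along than C2-C1 at the ortho transition state.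

Now the meta path, with its other pairing of ends. Here, C9-C1 has made 23% of its change in bond order at the meta transition state, and C2-C4 has made 50% of its change in bond order. Read the same way, C2-C4 is further along than C9-C1 at the meta transition state.

Next I put the two pairs of bonds beside each other, first as a mean: the mean share of their change in bond order that the two forming bonds have made at the ortho transition state, 33%, and that at the meta transition state, 37%, are about the same. The two forming bonds can also be compared through one figure, the synchronicity: the synchronicity at the meta transition state, 0.63, is larger than that at the ortho transition state, 0.47. As for the position along the path, the transition state is early in both paths.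

The two rings themselves remain to be compared. Both come from the same two molecules, and the reaction energy in electronic energy between the separate, relaxed molecules of the two sides at ωB97M-V/def2-TZVP//B3LYP-D3(BJ)/def2-SVP in the gas phase on the meta path, -46.2 kcal/mol, is lower than that on the ortho path, -43.8 kcal/mol. One further pair of barriers belongs beside these: the barrier in electronic energy above the separated molecules at B3LYP-D3(BJ)/def2-SVP in the gas phase on the ortho path, 6.6 kcal/mol, and that on the meta path, 6.6 kcal/mol, are about the same.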